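The structures as drawn place the substituents directly on the reacting carbons. In the diene `Br/[CH:7]=[CH:4]/[CH:8]=[CH2:2]`, bromine sits on C7, while C2 at the other end is a methylene end with no substituent. In `Clc1ccccc1[CH:6]=[O:3]`, the aldehyde carbon C6 carries a phenyl ring, with chlorine on the ring carbon next to the point of attachment, and O3 is the carbonyl oxygen. The drawn product is `Clc1ccccc1[C@@H:6]1[CH2:2][CH:8]=[CH:4][C@@H:7](Br)[O:3]1`. Reading across the arrow, C2-C6 forms and C7-O3 forms, which closes a six-membered ring of C6, C2, C8, C4, C7 and O3. C8-C4 rises to a double bond, and C2-C8, C4-C7 and C6-O3 each drop to a single bond. In the product, O3 stands between the carbon bearing bromine and the carbon bearing the aryl ring.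

The step drawn here, read from left to right, is a hetero-Diels-Alder reaction of a diene with a heterodienophile.

The saddle point and the minima on both sides were optimised at B3LYP-D3(BJ)/def2-SVP. At the saddle point the reacting atoms form a ring of six atoms, and the transition state is exo. Two other levels, ωB97M-V/def2-TZVP and ωB97X-D/def2-TZVP, enter as single points on these geometries. What barrier does each level assign to this one saddle point? And how far do the single-point values lie from the value at the level of the geometry?

Energies are given in electronic energy at B3LYP-D3(BJ)/def2-SVP in the gas phase and a barrier is counted from the separated molecules, unless something else is named. The calculation assigns the step a 20.0 kcal/mol barrier at B3LYP-D3(BJ)/def2-SVP in the gas phase, in electronic energy, above the separated molecules. The first single-point level gives a 24.7 kcal/mol barrier at ωB97M-V/def2-TZVP//B3LYP-D3(BJ)/def2-SVP in the gas phase, in electronic energy, above the separated molecules. The second single-point level gives a 26.9 kcal/mol barrier at ωB97X-D/def2-TZVP//B3LYP-D3(BJ)/def2-SVP in the gas phase, in electronic energy, above the separated molecules.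

Now the step as a whole, from the reactants to the product. The level of the geometry returns a -31.4 kcal/mol reaction energy at B3LYP-D3(BJ)/def2-SVP in the gas phase, in electronic energy, between the separate, relaxed molecules of the two sides. The first single-point level returns a -31.9 kcal/mol reaction energy at ωB97M-V/def2-TZVP//B3LYP-D3(BJ)/def2-SVP in the gas phase, in electronic energy, between the separate, relaxed molecules of the two sides. The second returns a -29.5 kcal/mol reaction energy at ωB97X-D/def2-TZVP//B3LYP-D3(BJ)/def2-SVP in the gas phase, in electronic energy, between the separate, relaxed molecules of the two sides.

Back at the saddle point, the barriers can now be set against the value at the level of the geometry, in the same order of levels. From B3LYP-D3(BJ)/def2-SVP to ωB97M-V/def2-TZVP//B3LYP-D3(BJ)/def2-SVP the barrier, counted from the separated molecules, rises by 4.7 kcal/mol; both barriers are in electronic energy in the gas phase. For the second single-point level, from B3LYP-D3(BJ)/def2-SVP to ωB97X-D/def2-TZVP//B3LYP-D3(BJ)/def2-SVP the barrier, counted from the separated molecules, rises by 6.9 kcal/mol; both barriers are in electronic energy in the gas phase.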